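A: The forecaster could see the two drawn structures, `Cc1c[nH:4][c:6]([NH2:8])c1` and `CC1=CC(=N)[NH2+][CH-]1`, and the list of bonds that change. It could see no energy, no length and no geometry from any calculation.

B: What do the drawings alone say?

A: H8 sits on the exocyclic nitrogen N8. The N8-H8 bond breaks and the N4-H8 bond forms. C6 is bonded to both nitrogens, so the reacting atoms N8, C6, N4 and H8 make a ring of four. In the product N4 carries a formal positive charge and the ring carbon next to it a formal negative one.

B: How did the forecaster get from there to a barrier?

A: The forecaster reasoned that a hydrogen crossing a four-membered arrangement could not lie on a line between the two nitrogens. It reasoned that both partial bonds would be stretched and bent, and that this should be costly. The forecaster held that the ring nitrogen would accept a proton poorly because its lone pair was thought to belong to the ring's sextet. It expected the amino hydrogen to be firmly held.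

B: And the position of the transition state?

A: The forecaster argued that the product would give up the cyclic conjugation of the ring and should therefore lie high above the reactant. It expected a late transition state for that reason, with H8 closer to N4 than to N8.

B: Then the geometry. Where does H8 stand at the saddle point?

A: The calculation gives lengths of 1.28 Å for N4-H8 and 1.42 Å for N8-H8 at the transition state. For reference it has N8-H8 at 1.02 Å at the reactant end of the path, and N4-H8 at 1.03 Å at the product end of the path.

B: How far have the bonds changed?

A: A convention is needed here: by bond order is meant the Wiberg bond order in the IAO basis, by charge the IAO charge, at B3LYP-D3(BJ)/def2-SVP. By the calculation, on average the two forming and breaking bonds stand at 57% of their change in bond order at the transition state. The calculation also finds that the path has a single stage.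

B: Now the energies. On what footing?

A: In what comes next, energies are given in electronic energy at ωB97M-V/def2-TZVP//B3LYP-D3(BJ)/def2-SVP in the gas phase, unless something else is named, and a barrier is counted from the minimum at the reactant end of the path. The calculation gives a barrier of 75.0 kcal/mol in electronic energy above the minimum at the reactant end of the path at ωB97M-V/def2-TZVP//B3LYP-D3(BJ)/def2-SVP in the gas phase. For the step as a whole it gives a reaction energy of 45.7 kcal/mol in electronic energy between the minima at the two ends of the path at ωB97M-V/def2-TZVP//B3LYP-D3(BJ)/def2-SVP in the gas phase.

B: Does the choice of functional matter for the climb?

A: By the calculation, on this one geometry the barrier in electronic energy above the minimum at the reactant end of the path in the gas phase comes to 73.8 kcal/mol at B3LYP-D3(BJ)/def2-SVP, 75.6 kcal/mol at M06-2X/def2-TZVP and 75.0 kcal/mol at ωB97M-V/def2-TZVP.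

B: Take the guesses one at a time, the height to begin with.

A: On the height, the blind forecast of 46.0 kcal/mol for the barrier in electronic energy above the minimum at the reactant end of the path at ωB97M-V/def2-TZVP//B3LYP-D3(BJ)/def2-SVP in the gas phase came out 29.0 kcal/mol too low.

B: The position?

A: On that point, the blind forecast that the transition state would be late does not hold: the transition state is central.

B: And the two lengths?

A: For the forming bond, the blind forecast of 1.30 Å for N4-H8 at the transition state came out 0.02 Å too long, which counts as a hit. For the breaking bond, the forecast of 1.33 Å for N8-H8 came out 0.09 Å too short, which counts as a hit.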